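`O[C:9](O)=[O:7].C[NH:5][CH2:6]C`

C9 of `O[C:9](O)=[O:7]` bears two hydroxyl groups and a double bond to O7: this molecule is carbonic acid. O7 carries no hydrogen as drawn, while the other two oxygens on C9 carry one each. N5 of `C[NH:5][CH2:6]C` bears a hydrogen, a methyl group and C6, the methylene carbon of an ethyl group: this molecule is a secondary amine. C6 bears two hydrogens and the methyl end of that ethyl group. This step turns both molecules into `C[NH:5][C:9](O)(O)[O:7][CH2:6]C`. What is called its class here: steps of two public data sets, computed anew, whose bonds form, break and change in order between the same elements and in the same pattern as this one's.

Which bond is touched at the amine? N5 holds three single bonds, and C6-N5 breaks. The hydrogen and the methyl group stay on N5. The carbon that changes its partner belongs to the ethyl group, and the methyl end of that group stays on C6.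

What changes at the acid? C9-O7 drops to a single bond, and C9 and O7 stay joined. The two hydroxyl groups stay on C9 as they are drawn.

Where do the new bonds lie? N5-C9 forms and C6-O7 forms. Two bonds form and one breaks. Every atom of the two reactants stands in the product, and no formal charge appears on either side.

What is new in the product? C9 now bears four single bonds: to N5, to O7 and to its two hydroxyl groups. O7 links C9 to the ethyl group, and N5 bears C9 in the place of that ethyl group.

What shape do the reacting atoms take between the two sides? At the saddle point of this step, N5, C9, O7 and C6 form a ring of four atoms.

Geometries from B3LYP-D3(BJ)/def2-SVP; on them electronic energies in the gas phase, barriers from the separated molecules. Between M06-2X/def2-TZVP and ωB97M-V/def2-TZVP this step's barrier moves by -2.3 kcal/mol: from 74.6 kcal/mol to 72.3 kcal/mol. That move has a median of -1.0 kcal/mol in its class (121 steps computed alike) and runs from -2.4 kcal/mol to -0.1 kcal/mol in eight of ten: this step lies inside that span. A next step of this class computed alike: its barrier at M06-2X/def2-TZVP plus the class's median, give or take 1.4 kcal/mol, is what to expect at ωB97M-V/def2-TZVP: it held in eight of ten or more of these steps. For this step the sum is 73.6 kcal/mol and the barrier at ωB97M-V/def2-TZVP 72.3 kcal/mol: 1.3 kcal/mol apart, within the allowance; with nothing added the two barriers lie 2.3 kcal/mol apart; this step is one of the 121 steps counted.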